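Start by asking what the forecaster had in front of it. It could see the structures, the bonds that change, the level and the medium, and it could see no number from the calculation. You get the same view. Here is the step: `C1CC12[CH:9]=[CH:8][CH:3]=[CH:1]2.Fc1cccc([CH:2]=[O:4])c1>>Fc1cccc([C@H:2]2[C@@H:9]3C4(CC4)[C@@H:1]([CH:3]=[CH:8]3)[O:4]2)c1`. The step drawn here, read from left to right, is a hetero-Diels-Alder reaction of a diene with a heterodienophile. Partner A is `[CH:8]1=[CH:9]C2([CH:1]=[CH:3]1)CC2`, which bears C1, C3, C8 and C9, and partner B is `[O:4]=[CH:2]c1cccc(F)c1`, which bears C2 and O4.

Read the labels with me. C9 and C1 are the ends of the diene, and each is bonded to the spiro carbon of the three-membered ring. C2 and O4 are the carbon and the oxygen of the aldehyde group. What has to happen? Two bonds form, C9-C2 and C1-O4. C2-O4 drops to a single bond, C9-C8 and C3-C1 drop to single bonds, and C8-C3 rises to a double bond.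

What would someone with only this drawing say about the height of the climb? The forecaster reasoned that nothing here would activate the reaction strongly. It judged the aldehyde a weak dienophile because the meta fluorine should pull only weakly. It assumed an ordinary diene and no acid to polarize the carbonyl. The forecaster concluded that the free-energy barrier should be high because two molecules would have to merge into one at a large entropy cost.

And the lengths? The forecaster expected C9-C2 to stand near the usual distance for a cycloaddition. It expected C1-O4 to be clearly longer because the new carbon-oxygen bond would be weaker and the oxygen lone pairs would repel the diene. Where on the path should the transition state lie? The forecaster concluded that it would be central, roughly midway from the separated molecules to the product.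

Now open the calculation. How high is the climb? The setting, unless another is named: free energy (low modes after Grimme, 1 atm), ωB97M-V/def2-TZVP//B3LYP-D3(BJ)/def2-SVP, the gas phase, with a barrier measured from the separated molecules. Split the barrier into its parts and you find that the 26.4 kcal/mol of electronic energy to distort partner A, the 16.2 kcal/mol of electronic energy to distort partner B and the electronic interaction energy of -23.7 kcal/mol between them add up to the barrier of 18.9 kcal/mol in electronic energy above the separated molecules at B3LYP-D3(BJ)/def2-SVP in the gas phase. Next comes a barrier of 36.4 kcal/mol above the separated molecules, in free energy (low modes after Grimme, 1 atm) at ωB97M-V/def2-TZVP//B3LYP-D3(BJ)/def2-SVP in the gas phase. The blind forecast of 33.0 kcal/mol for the barrier in free energy (low modes after Grimme, 1 atm) above the separated molecules at ωB97M-V/def2-TZVP//B3LYP-D3(BJ)/def2-SVP in the gas phase came out 3.4 kcal/mol too low.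

Now go to the geometry. The saddle point, with a single imaginary frequency of 559i cm-1, has a C9-C2 distance of 1.97 Å at the transition state. The forecast of 2.10 Å for C9-C2 came out 0.13 Å too long, which counts as a hit. Turn to the carbon-oxygen bond, and you read a C1-O4 distance of 1.98 Å. The forecast of 2.35 Å for C1-O4 came out 0.37 Å too long.

Which pair of frontier orbitals stands closer in energy? The gap from the HOMO of partner B to the LUMO of partner A at B3LYP-D3(BJ)/def2-SVP, 6.7 eV, is larger than the gap from the HOMO of partner A to the LUMO of partner B at B3LYP-D3(BJ)/def2-SVP, 3.7 eV. What about the electrons and the bonds themselves? Charges are IAO charges and bond orders are Wiberg bond orders in the IAO basis, at B3LYP-D3(BJ)/def2-SVP. Follow the charge: partner A has given up 0.29 e of charge at the transition state. How far have the bonds come? You find C9-C2 with a bond order of 0.52 at the transition state and C1-O4 with a bond order of 0.40. In the old framework, the calculation has C8-C3 with a bond order of 1.51 and C2-O4 with a bond order of 1.34. The two forming bonds have made 50% of their change in bond order on average. The blind forecast that the transition state would be central holds: this is a central transition state.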